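How high is the barrier for this ring closure, and how much does that number change from one level of theory to another?

Let us begin with the structures, because they tell us what has to happen: `C/[C:5]([CH-:1][N+:2]#[C:9]c1ccccc1)=[N:7]\C1CC1>>C[c:5]1[cH:1][n:2][c:9](-c2ccccc2)[n:7]1C1CC1`. On the left, C9 carries the phenyl ring and has a triple bond to N2, which bears a formal positive charge. N2 is joined to C1, a carbon with one hydrogen and a formal negative charge. C1 is joined to C5, which carries the methyl group and has a double bond to N7, and N7 carries the cyclopropyl ring. The two ends of this chain are C9 and N7, and on the right they are bonded to each other: C9-N7 is the new bond. The product on the right is a five-membered ring. Written with alternating bonds, it shows C5-N7 dropping to a single bond, N2-C9 dropping to a double bond and C1-C5 rising to a double bond.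

As drawn, from left to right, this step is a ring closure of a C-imidoyl nitrile ylide to an imidazole.

So two things are open. How high is the saddle point between these structures, and what do other levels give for it? The saddle point and the minima on both sides were optimised at B3LYP-D3(BJ)/def2-SVP, and each other level is a single point on those optimised structures.

Unless something else is named, barriers are counted from the reactant at its lowest located minimum and given in electronic energy, in the gas phase, at B3LYP-D3(BJ)/def2-SVP. The climb from the open chain to the ring-closing saddle point comes out as a barrier of 1.9 kcal/mol above the reactant at its lowest located minimum, in electronic energy at B3LYP-D3(BJ)/def2-SVP in the gas phase. For the whole step, the calculation finds a -57.6 kcal/mol reaction energy between the reactant and the product, each at its lowest located minimum, in electronic energy at B3LYP-D3(BJ)/def2-SVP in the gas phase.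

What happens when we change to PBE0-D3(BJ)/def2-TZVP? Here the saddle point stands at a barrier of 2.8 kcal/mol above the reactant at its lowest located minimum, in electronic energy at PBE0-D3(BJ)/def2-TZVP//B3LYP-D3(BJ)/def2-SVP in the gas phase. The complete ring closure carries a -61.9 kcal/mol reaction energy between the reactant and the product, each at its lowest located minimum, in electronic energy at PBE0-D3(BJ)/def2-TZVP//B3LYP-D3(BJ)/def2-SVP in the gas phase. In electronic energy in the gas phase, the change from B3LYP-D3(BJ)/def2-SVP to PBE0-D3(BJ)/def2-TZVP//B3LYP-D3(BJ)/def2-SVP moves the barrier, counted from the reactant at its lowest located minimum, by 0.9 kcal/mol: the two values count as about the same.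

The remaining level is ωB97M-V/def2-TZVP. Its single points place the saddle point at a barrier of 1.6 kcal/mol above the reactant at its lowest located minimum, in electronic energy at ωB97M-V/def2-TZVP//B3LYP-D3(BJ)/def2-SVP in the gas phase. Between the two ends of the step lies a -64.7 kcal/mol reaction energy between the reactant and the product, each at its lowest located minimum, in electronic energy at ωB97M-V/def2-TZVP//B3LYP-D3(BJ)/def2-SVP in the gas phase. In electronic energy in the gas phase, the change from B3LYP-D3(BJ)/def2-SVP to ωB97M-V/def2-TZVP//B3LYP-D3(BJ)/def2-SVP moves the barrier, counted from the reactant at its lowest located minimum, by 0.3 kcal/mol: the two values count as about the same.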